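`COC(OC)/[CH:7]=[CH:8]/[CH2:5][B:9]1OCCO1`

Three carbons and a boron carry the change in this case. C7 bears a dimethoxymethyl group and one hydrogen, C8 bears one hydrogen only, and C5 is a methylene end that holds the boron B9. That boron stands in a ring of five atoms, closed by two oxygens bonded to it directly and a two-carbon bridge between them. The reaction as drawn is `COC(OC)/[CH:7]=[CH:8]/[CH2:5][B:9]1OCCO1>>COC(OC)[C@@H:7]([CH:8]=[CH2:5])[B:9]1OCCO1`. The step drawn here, read from left to right, is a 1,3-borotropic shift of an allylboron compound.

Read from the two structures, B9-C7 forms and B9-C5 breaks. C5-C8 rises to a double bond and C8-C7 drops to a single bond. In the product, C7 carries the boron, the dimethoxymethyl group, a hydrogen and a vinyl group, and C5 is now the terminal methylene of that vinyl group.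

The saddle point of this shift and the minima on both sides were optimised at B3LYP-D3(BJ)/def2-SVP, and PBE0-D3(BJ)/def2-SVP and ωB97X-D/def2-TZVP enter as single points on those geometries. The drawings leave questions open. What height does the passage of boron from C5 to C7 have, and how far does that number differ from level to level? What energy separates two isomers that share the same ring and the same dimethoxymethyl group? In what follows, energies are given in electronic energy at B3LYP-D3(BJ)/def2-SVP in the gas phase and a barrier is counted from the reactant at its lowest located minimum, unless something else is named.

The shifts come before the barriers, one level at a time. Going from B3LYP-D3(BJ)/def2-SVP to PBE0-D3(BJ)/def2-SVP//B3LYP-D3(BJ)/def2-SVP, in electronic energy in the gas phase, lowers the barrier, counted from the reactant at its lowest located minimum, by 4.9 kcal/mol. The second single-point level differs from the geometry's own in both its functional and its basis set. Going from B3LYP-D3(BJ)/def2-SVP to ωB97X-D/def2-TZVP//B3LYP-D3(BJ)/def2-SVP, in electronic energy in the gas phase, moves the barrier, counted from the reactant at its lowest located minimum, by 0.0 kcal/mol: the two values count as about the same.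

Now the barriers themselves, for boron passing between C5 and C7, in the same order of levels, with the geometry's own level at the head. With the saddle point and the minima on both sides kept as optimised at B3LYP-D3(BJ)/def2-SVP, the barrier in electronic energy above the reactant at its lowest located minimum in the gas phase comes to 40.2 kcal/mol at B3LYP-D3(BJ)/def2-SVP, 35.3 kcal/mol at PBE0-D3(BJ)/def2-SVP and 40.2 kcal/mol at ωB97X-D/def2-TZVP.

The remaining question concerns the two ends of the path, the isomer with boron on C5 and the isomer with boron on C7. For this pair the calculation gives a reaction energy of -0.7 kcal/mol between the reactant and the product, each at its lowest located minimum, in electronic energy at B3LYP-D3(BJ)/def2-SVP in the gas phase. Next comes a reaction energy of -0.3 kcal/mol between the reactant and the product, each at its lowest located minimum, in electronic energy at PBE0-D3(BJ)/def2-SVP//B3LYP-D3(BJ)/def2-SVP in the gas phase. The third entry is a reaction energy of 0.2 kcal/mol between the reactant and the product, each at its lowest located minimum, in electronic energy at ωB97X-D/def2-TZVP//B3LYP-D3(BJ)/def2-SVP in the gas phase.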